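In `[CH:7]#[N+:4][NH-:2].c1coc([C:6]#[N:3])n1>>c1coc(-[c:6]2[nH:2][n:4][cH:7][n:3]2)n1`, the bonds to be made are C7-N3 and N2-C6. As drawn, from left to right, this step is a 1,3-dipolar cycloaddition of a nitrile imine to a cyano group. The nitrile imine `[CH:7]#[N+:4][NH-:2]` is a chain of three heavy atoms, C7, N4 and N2. Its terminal carbon C7 carries one hydrogen and is triple-bonded to N4, which bears the formal positive charge; N2, at the other end, carries one hydrogen and the formal negative charge. The second reactant, `[N:3]#[C:6]c1ncco1`, is an oxazole with a cyano group on the ring carbon between oxygen and nitrogen: C6 is the cyano carbon, bonded to that ring carbon, and N3 is the terminal cyano nitrogen. C7-N4 and N3-C6, each drawn triple in its reactant, appear in the product `[cH:7]1[n:4][nH:2][c:6](-c2ncco2)[n:3]1` as bonds of a new five-membered ring, which runs C6, N2, N4, C7, N3. That product is a triazole with hydrogen on N2 and C7 and the oxazole ring on C6, and it carries no formal charge. Each barrier stands above the separated molecules; every structure stays as optimised in the gas phase; a solvent model changes the energy alone; the level is B3LYP-D3(BJ)/def2-SVP throughout, and the kind of energy is electronic. This step's barrier is 4.2 kcal/mol in the gas phase and 6.4 kcal/mol in a conductor-like polarizable continuum model of acetonitrile; the shift with the change of medium is +2.2 kcal/mol. Taking the 48 counted steps of the class together, the shift of the barrier has +3.7 kcal/mol as its median and +2.2 kcal/mol to +4.7 kcal/mol as the span of eight in ten; this step belongs to those counted and lies at the lower edge of that span. If a further step of this class is in question, the estimate of the barrier in the conductor-like model of acetonitrile is the value in the gas phase plus 3.7 kcal/mol, in most cases within 1.5 kcal/mol, the span's greatest distance from the median; the margin tells how well the one medium's barrier can stand in for the other's, nothing on the continuum model's accuracy. For the step at hand, 4.2 kcal/mol plus 3.7 kcal/mol gives 7.9 kcal/mol, and the calculation in the conductor-like model of acetonitrile has 6.4 kcal/mol, a distance of 1.5 kcal/mol, inside the margin; the barrier in the gas phase, left as it is, lies 2.2 kcal/mol from the value computed in the conductor-like model of acetonitrile.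

How often such an estimate holds was counted on some computed cases of the class; for further cases it may hold less often.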